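The question: along its path, how do the bonds change in `CC(=O)[C:9]#[N+:8][N-:2]C.C[C:6]([N+](=O)[O-])=[CH2:3]>>CC(=O)[C:9]1=[N:8][N:2](C)[C@:6](C)([N+](=O)[O-])[CH2:3]1`, and where does the transition state lie?

At the reactant end of the path the two molecules are still separate, and no bond links them. In `CC(=O)[C:9]#[N+:8][N-:2]C` an acetyl group stands on C9, C9 is joined to N8 by a triple bond, and N8 is joined to N2, which carries a methyl group. N8 bears a positive formal charge and N2 a negative one. In `C[C:6]([N+](=O)[O-])=[CH2:3]` a double bond joins the methylene end C3 to C6, and C6 carries a methyl group and the nitro group. As drawn, from left to right, this step is a 1,3-dipolar cycloaddition of a nitrile imine to an alkene.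

The structures say which bonds must change. Two bonds form, C9-C3 and N2-C6. The drawn product `CC(=O)[C:9]1=[N:8][N:2](C)[C@:6](C)([N+](=O)[O-])[CH2:3]1` holds a five-membered ring. Its members are C9, N8, N2, C6 and C3. C9-N8 is drawn triple on the left and double on the right, and C3-C6 drops to a single bond. The acetyl group stays on C9, the methyl group stays on N2, and C6 keeps its methyl group and the nitro group. The formal charges on N8 and N2 are absent from the drawn ring.

Energies and bond orders are needed from here on. Unless the sentence names something else, read every energy as electronic energy at B3LYP-D3(BJ)/def2-SVP in the gas phase and every barrier as measured from the complex of the two partners. The bond orders are of Wiberg's kind, in the IAO basis.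

Where does the transition state lie? The transition state is reached at 21% of the stretch of the path in which the bonds change. The calculation gives a barrier that comes to 4.6 kcal/mol in electronic energy above the complex of the two partners at B3LYP-D3(BJ)/def2-SVP in the gas phase. Right beside it stands a barrier that comes to 7.0 kcal/mol in electronic energy above the complex of the two partners at ωB97M-V/def2-TZVP//B3LYP-D3(BJ)/def2-SVP in the gas phase. Is this transition state early or late? Judged by how far the bond changes have come at the transition state, 18% on average (under 40% early, over 60% late), the transition state is early; the per cent of the stretch says where it lies on the way, which is another measure. The path runs in one stage.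

Do C9-C3 and N2-C6 change together or one after the other? Along the path N2-C6 lags behind C9-C3. In terms of progress, C9-C3 has made half of its change by 35% of the stretch of the path in which the bonds change, and N2-C6 has made half of its change by 64% of that stretch.

The atoms to look at now are C9 and C3, then N2 and C6. The point at 49% of the stretch of the path in which the bonds change has an electronic energy at B3LYP-D3(BJ)/def2-SVP in the gas phase of 7.9 kcal/mol below the complex of the two partners, with 1.75 Å for C9-C3 (bond order 0.78), 2.36 Å for N2-C6 (0.37). C9-C3 and N2-C6 stay the bonds to read. The point at 100% of that stretch has an energy of -46.8 kcal/mol, with 1.51 Å for C9-C3 (bond order 0.99), 1.56 Å for N2-C6 (0.90). From the point at 100% of that stretch the energy has 13.9 kcal/mol yet to fall to the minimum at the product end of the path. The step has a -60.7 kcal/mol reaction energy in electronic energy between the minima at the two ends of the path at B3LYP-D3(BJ)/def2-SVP in the gas phase.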